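The forecaster could see the structures, the bonds that change, the level and the medium. It could see no number from the calculation. I take the same drawing and read it myself.

`c1(N)n[c:8]([O-:3])c(c(C)n1)N1CCN(c2ccc(S(=O)(N)=O)cc2)CC1.[CH3:1][Cl:7]>>[O:3]([CH3:1])[c:8]1nc(nc(c1N1CCN(CC1)c1ccc(cc1)S(=O)(N)=O)C)N.[Cl-:7]`

What happens here is a halide displacement at carbon by an aryloxide.

I begin on the left. The substrate is an anion, and O3 bears its negative charge. O3 sits on C8 of a six-membered ring with two ring nitrogens. The partner is small: C1 bears three hydrogens and Cl7. On the right, O3 links C8 and C1, and Cl7 stands alone as chloride. So O3-C1 forms and C1-Cl7 breaks. That much is fixed by the drawing.

Now the forecaster's reasoning. The forecaster reasoned that the anion's charge should spread into the ring nitrogens. It thought that the ring substituents should make O3 slightly more nucleophilic. The forecaster argued that O3 would have to give up delocalisation as it bonds. It concluded that this should cost a real central barrier. The forecaster assumed that the free-energy correction should stay small, because both structures are bimolecular clusters. It reasoned that a strong carbon-oxygen bond and a stable chloride should make the step moderately exothermic. The forecaster concluded that the transition state should be fairly central. It guessed one value for the barrier and one length for each of the two changing bonds.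

I turn to the calculation now.

The source of the energies and geometries is a neural network potential, OrbMol v2.

For the energy, energies are gas-phase free energy (298 K and 1 atm, low modes after Grimme), measured from the complex of both partners, if nothing else is said.

How high is the climb? I get a barrier that comes to 19.3 kcal/mol. The blind forecast of 19.0 kcal/mol for the barrier turned out 0.3 kcal/mol too low. The barrier comes from one initial conformer.

Next I want to know where the electrons stand. GFN2-xTB yielded the Wiberg bond orders and the charges. I begin with the two partners. The substrate has given up charge at the saddle point, and the chloromethane has taken up charge at the transition state.

Now the bonds. The two drawn bonds carry an O3-C1 bond order of 0.39 at the saddle and a C1-Cl7 bond order of 0.47. The ring bond to oxygen gets a number too, a C8-O3 bond order of 1.36.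

I note the angle at the methyl carbon: O3-C1-Cl7 at 176° in the transition structure.

That leaves the lengths. I take the forming bond and set two pictures side by side: an O3-C1 distance of 1.44 Å at the end of the path and an O3-C1 distance of 1.97 Å at the saddle. The forecast of 1.97 Å for O3-C1 proved right to the printed digit.

I do the same for the breaking bond, with C1-Cl7 at 1.81 Å at the reactant end of the path and a C1-Cl7 distance of 2.28 Å at the saddle point. The guess of 2.12 Å for C1-Cl7 came out 0.16 Å too short. The potential imitates ωB97M-V/def2-TZVPD.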